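Bonds to make and break come straight off the drawing: `CN(C)C[CH:4](O)[OH:1]>>CN(C)C[C:4](O)=[O:1].[H][H]`. A hydrogen-hydrogen bond forms, a carbon-hydrogen bond breaks, a hydrogen-oxygen bond breaks and a carbon-oxygen single bond becomes a double bond: this pattern the step shares with the other members of its class, steps that start from one molecule, all from two public data sets, all recomputed alike. In the steps of one class the same bonds change and the same ones share an atom; the members have at most 9 non-hydrogen atoms.

H1-H4 is the one new bond to make. C4-H4 and O1-H1 are the two to break, and C4-O1 rises to a double bond. The starting material is a single neutral molecule, a geminal diol. C4 carries two hydroxyl groups and one hydrogen, H4, and its fourth bond runs to a methylene carbon. That methylene carbon is joined to a tertiary amine nitrogen bearing two methyl groups. O1 is the oxygen of one hydroxyl group, and H1 is the hydrogen on it. H4 and H1 therefore start on two directly bonded atoms, C4 and O1. The drawing has no second reagent: both hydrogens come from the one molecule. At the saddle point the reacting atoms C4, O1, H1 and H4 form a ring of four atoms. Two molecules come out of the step. One is a hydrogen molecule. The other is a carboxylic acid, in which C4 now bears the carbonyl oxygen O1 and the other hydroxyl group.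

The geometries come from B3LYP-D3(BJ)/def2-SVP; the barriers, electronic energies in the gas phase, count from the minimum at the reactant end of the path. This step's barrier is 69.8 kcal/mol at B3LYP/def2-SVP and 69.2 kcal/mol at B3LYP-D3(BJ)/def2-SVP: it moves by -0.6 kcal/mol. That move has a median of -0.5 kcal/mol in its class (106 steps computed alike) and runs from -1.0 kcal/mol to -0.3 kcal/mol in eight of ten: this step lies inside that span. A small median move, -0.5 kcal/mol: the allowance is what to mind; for a next step computed alike expect the barrier at B3LYP-D3(BJ)/def2-SVP within 0.5 kcal/mol of its barrier at B3LYP/def2-SVP plus the class's median: the sum lay that near in eight of ten or more of the steps counted. For this step the sum of 69.8 kcal/mol and the median is 69.3 kcal/mol; the barrier at B3LYP-D3(BJ)/def2-SVP is 69.2 kcal/mol, 0.1 kcal/mol away, within the allowance; without the median the distance is 0.6 kcal/mol. The 106 steps counted include this step.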